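Question: which number is "the barrier" of the step below, and what becomes of it as the kind of energy changes?

In `C=C/C=C/[c:1]1[cH:6][cH:7][cH:3]o1`, a butadienyl chain sits on C1 of the furan ring, and C1 is bonded to the ring oxygen. C3 is the other ring carbon bonded to that oxygen, and it carries a hydrogen. In `[O:2]=[CH:8]c1ncco1`, C8 is the aldehyde carbon, O2 is its oxygen, and C8 sits on the oxazole ring, on the carbon between that ring's nitrogen and oxygen. The reaction as drawn is `C=C/C=C/[c:1]1o[cH:3][cH:7][cH:6]1.c1coc([CH:8]=[O:2])n1>>C=C/C=C/[C@:1]12O[C@H:3]([CH:7]=[CH:6]1)[C@H:8](c1ncco1)[O:2]2`. The step drawn here, read from left to right, is a hetero-Diels-Alder reaction of a diene with a heterodienophile. C3-C8 forms and C1-O2 forms. C3-C7, C6-C1 and C8-O2 each drop to a single bond, and C7-C6 rises to a double bond. The transition state is endo, and its reacting atoms form a ring of six atoms.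

How high is this saddle point, and what value does each kind of energy give it? Where does the step lead?

To begin the answer, what follows is electronic energy at ωB97M-V/def2-TZVP on geometries from B3LYP-D3(BJ)/def2-SVP in the gas phase, with each barrier counted from the separated molecules, wherever nothing else is named. The calculation gives the saddle point a 21.2 kcal/mol barrier above the separated molecules, in electronic energy at ωB97M-V/def2-TZVP//B3LYP-D3(BJ)/def2-SVP in the gas phase.

Zero-point energy is the first correction. The step then has a 22.3 kcal/mol barrier above the separated molecules, in electronic energy with zero-point energy at ωB97M-V/def2-TZVP//B3LYP-D3(BJ)/def2-SVP in the gas phase.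

The enthalpy of activation is the heat taken up at constant pressure in going from the reactants to the saddle point, with their thermal energy counted at both ends. For this step the value is a 21.7 kcal/mol barrier above the separated molecules, in enthalpy at ωB97M-V/def2-TZVP//B3LYP-D3(BJ)/def2-SVP in the gas phase. Set against the bare electronic energy, the barrier, counted from the separated molecules, moves by 0.5 kcal/mol when enthalpy takes the place of electronic energy at B3LYP-D3(BJ)/def2-SVP in the gas phase: the two values count as about the same.

Free energy comes next, in its harmonic form. The saddle point now has a 35.3 kcal/mol barrier above the separated molecules, in free energy (harmonic, 1 atm) at ωB97M-V/def2-TZVP//B3LYP-D3(BJ)/def2-SVP in the gas phase.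

The treatment of the low modes is a further choice. The step then has a 36.5 kcal/mol barrier above the separated molecules, in free energy (low modes after Grimme, 1 atm) at ωB97M-V/def2-TZVP//B3LYP-D3(BJ)/def2-SVP in the gas phase.

The standard state is the last choice. The harmonic treatment gives a 33.5 kcal/mol barrier above the separated molecules, in free energy (harmonic, 1 M) at ωB97M-V/def2-TZVP//B3LYP-D3(BJ)/def2-SVP in the gas phase. The low-mode treatment gives a 34.6 kcal/mol barrier above the separated molecules, in free energy (low modes after Grimme, 1 M) at ωB97M-V/def2-TZVP//B3LYP-D3(BJ)/def2-SVP in the gas phase.

The step has a reaction energy that comes to 9.3 kcal/mol between the minima at the two ends of the path, in electronic energy at ωB97M-V/def2-TZVP//B3LYP-D3(BJ)/def2-SVP in the gas phase. The step shows a reaction energy that comes to 19.7 kcal/mol between the minima at the two ends of the path, in electronic energy at B3LYP-D3(BJ)/def2-SVP in the gas phase.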